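`C[B:1](C)[CH2:8]/[CH:3]=[CH:5]/c1ccncc1`

Two methyl groups sit on B1, and its third neighbour is the methylene carbon C8; at the other end of a three-carbon chain, C5 carries a pyridine ring, joined through the ring carbon opposite the ring nitrogen: `C[B:1](C)[CH2:8]/[CH:3]=[CH:5]/c1ccncc1>>C[B:1](C)[C@H:5](c1ccncc1)[CH:3]=[CH2:8]`.

The step drawn here, read from left to right, is a 1,3-borotropic shift of an allylboron compound.

What is the starting molecule? The boron atom B1 has three carbon neighbours, and no atom in the drawing carries a formal charge. The chain runs from B1 through C8 and C3 to C5. C8 bears two hydrogens, and C3 and C5 bear one each. The double bond of the chain lies between C3 and C5, drawn trans, with C8 and the pyridine ring on opposite sides of it. The six-membered pyridine ring stands directly on this double bond at C5.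

Which bonds change? B1-C5 forms. B1-C8 breaks. C8-C3 rises to a double bond. C3-C5 drops to a single bond. So one bond forms, one breaks, and two change their order, all within the chain of B1, C8, C3 and C5. The two methyl groups stay on B1, and the pyridine ring stays on C5. On the left of the arrow, B1 is joined to one end of the three-carbon chain; on the right, it is joined to the other end.

What is new in the product? C5 now bears B1, the pyridine ring, a vinyl group and one hydrogen, four different groups, and the drawing gives this new stereocentre a defined configuration. C8 is now a terminal methylene carbon, double-bonded to C3.

In this class one molecule passes through the saddle point; level, geometries and harmonic frequencies: B3LYP-D3(BJ)/def2-SVP; an ideal gas, 298.15 K, 1 atm; barriers count from the reactant at its lowest located minimum.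

The Gibbs free energy of activation is the electronic barrier plus the changes in zero-point energy and thermal enthalpy, plus the entropy term, which is minus the temperature times the change in entropy.

In electronic energy 15.8 kcal/mol, in free energy 19.7 kcal/mol: this reaction's correction comes to +3.9 kcal/mol.

The entropy term alone comes to +3.7 kcal/mol: a single molecule keeps its translation and nearly all its rotation on the way to the saddle point.

131 reactions of the class are counted: their median correction is +2.8 kcal/mol, and four of five run from +1.4 kcal/mol to +4.1 kcal/mol; here it lies inside that range.

A margin of 1.4 kcal/mol around the electronic barrier plus 2.8 kcal/mol took in at least four in five of these reactions: keep it for a further reaction.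

Here: 18.6 kcal/mol by the sum, 19.7 kcal/mol by the calculation: 1.1 kcal/mol apart, inside the margin.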